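`Fc1ccc([C:3]#[N+:7][CH2-:2])cc1.CS[C:6]#[CH:8]`

Notes for later on this step. Left side first: a para-fluorophenyl group sits on C3. C3 is triply bonded to N7, which carries the formal plus charge, and N7 is joined to C2, a methylene end with the formal minus charge. So the chain C3, N7, C2 has the aryl ring at one end and two hydrogens at the other. In the second molecule a methylthio group sits on C6, and C6 is triply bonded to C8, which carries one hydrogen. The sulfur group therefore marks one alkyne carbon, and a lone hydrogen marks the other.

The step as drawn: `Fc1ccc([C:3]#[N+:7][CH2-:2])cc1.CS[C:6]#[CH:8]>>CS[C:6]1=[CH:8][C:3](c2ccc(F)cc2)=[N:7][CH2:2]1`. Two bonds form, C3-C8 and C2-C6. The step drawn here, read from left to right, is a 1,3-dipolar cycloaddition of a nitrile ylide to an alkyne. The drawn product holds a five-membered ring. Going round it: C6, C8, C3, N7, C2, and back to C6. C6 still bears the methylthio group, C3 still bears the aryl ring, and C2 is now a ring methylene between N7 and C6. C8-C6 is drawn triple on the left and double on the right, and C3 is drawn doubly bonded to N7 on the right.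

Conventions from here on: the level is B3LYP-D3(BJ)/def2-SVP in the gas phase, the energies are given in electronic energy and a barrier is counted from the complex of the two partners, unless something else is named. Also, by bond order is meant the Wiberg bond order in the IAO basis.

The atoms to watch are C3 and C8 on one side of the ring-to-be, and C2 and C6 on the other. In the calculation, the point at 2% of the stretch of the path in which the bonds change has an electronic energy at B3LYP-D3(BJ)/def2-SVP in the gas phase of 4.1 kcal/mol above the complex of the two partners, with 2.64 Å for C3-C8 (bond order 0.08), 2.98 Å for C2-C6 (0.05).

Where does the transition state lie? The transition state is reached at 28% of the stretch of the path in which the bonds change. How high is the barrier? The calculation gives a barrier of 6.0 kcal/mol at B3LYP-D3(BJ)/def2-SVP in the gas phase, in electronic energy, above the complex of the two partners. Beside it stands a barrier of 8.2 kcal/mol at ωB97M-V/def2-TZVP//B3LYP-D3(BJ)/def2-SVP in the gas phase, in electronic energy, above the complex of the two partners. And how far have the bond changes come at that saddle point? Judged by how far the bond changes have come at the transition state, 17% on average (under 40% early, over 60% late), the transition state is early; the per cent of the stretch says where it lies on the way, which is another measure.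

Do C3-C8 and C2-C6 change together or one after the other? Along the path C3-C8 and C2-C6 change together. The path runs in one stage.

Back to the same two pairs of atoms, C3 with C8 and C2 with C6. Next on the path, the point at 51% of the stretch of the path in which the bonds change has an electronic energy at B3LYP-D3(BJ)/def2-SVP in the gas phase of 1.0 kcal/mol below the complex of the two partners, with 2.14 Å for C3-C8 (bond order 0.52), 2.31 Å for C2-C6 (0.43). From here, the path goes on beyond the point at 51% of that stretch: the energy there is still 92.5 kcal/mol above the minimum at the product end of the path. The step as a whole has a -93.5 kcal/mol reaction energy at B3LYP-D3(BJ)/def2-SVP in the gas phase, in electronic energy, between the minima at the two ends of the path.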